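`C=CC[N+:3](=[CH2:7])[O-:9].C/[CH:8]=[CH:1]/C=O`

An allyl group sits on N3 of `C=CC[N+:3](=[CH2:7])[O-:9]`; N3 is doubly bonded to the methylene carbon C7 and singly bonded to O9, and it carries the formal positive charge while O9 carries the formal negative charge. In `C/[CH:8]=[CH:1]/C=O`, the double bond C1-C8 bears a formyl group on C1 and a methyl group on C8, trans to each other as drawn. The product is `C=CC[N:3]1[CH2:7][C@H:1](C=O)[C@@H:8](C)[O:9]1`. As drawn, from left to right, this step is a 1,3-dipolar cycloaddition of a nitrone to an alkene. Two bonds form: C7-C1 joins the methylene carbon to the carbon bearing the formyl group, and O9-C8 joins the oxygen to the carbon bearing the methyl group. C7-N3 drops to a single bond, and C1-C8 drops to a single bond. In the product, N3, C7, C1, C8 and O9 make up a ring of five atoms, N3 and O9 carry no formal charge, and C1 and C8 are stereocentres. With the formyl group as the reference group, the transition state is exo. The geometries are those optimised in the gas phase, and a solvent model enters by single-point energies on them; the barriers told here are electronic energies, all at B3LYP-D3(BJ)/def2-SVP; each barrier stands above the separated molecules. This step has a barrier of 4.7 kcal/mol in the gas phase and one of 6.0 kcal/mol in a conductor-like polarizable continuum model of toluene: a change of +1.3 kcal/mol. Across the 489 steps counted in this class, the barrier shifts by a median of +1.6 kcal/mol, in eight of ten steps by +0.9 kcal/mol to +2.4 kcal/mol; this step, itself counted, lies within that span. If a further step of this class is in question, its barrier in the gas phase plus 1.6 kcal/mol stands for the one in the conductor-like model of toluene; the margin on that is 0.8 kcal/mol, the farthest that the span runs from its median; the margin is on the shift alone, not on how true the continuum model is. With this step's own numbers the rule reads 4.7 kcal/mol plus 1.6 kcal/mol, or 6.3 kcal/mol; computed in the conductor-like model of toluene, the barrier is 6.0 kcal/mol; the two lie 0.3 kcal/mol apart, inside the margin; with nothing added the gap would be 1.3 kcal/mol.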